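What sits on the reacting atoms? In `CO[c:7]1[cH:8][cH:3]o[cH:2]1` the ring carbons C2 and C3 each bear one hydrogen and the ring oxygen. C2 stands next to C7, the carbon with the methoxy group; C3 stands next to C8, which carries a hydrogen. In `C/[N:6]=[CH:4]/C1OCCO1` the methyl group sits on N6, and C4, the other end of the double bond, carries the five-membered ring with its two oxygens.

The two ends of that double bond can meet C2 and C3 in two ways. The para pairing, `CO[c:7]1[cH:8][cH:3]o[cH:2]1.C/[N:6]=[CH:4]/C1OCCO1>>CO[C:7]1=[CH:8][C@H:3]2O[C@@H:2]1[N:6](C)[C@H:4]2C1OCCO1`, forms C3-C4 and C2-N6. The meta pairing, `CO[c:7]1[cH:8][cH:3]o[cH:2]1.C/[N:6]=[CH:4]/C1OCCO1>>CO[C:7]1=[CH:8][C@H:3]2O[C@@H:2]1[C@@H:4](C1OCCO1)[N:6]2C`, forms C2-C4 and C3-N6. Each pairing goes by two paths, endo and exo, with the same bonds made, four paths in all. In every one, C4-N6, C2-C7 and C3-C8 drop to single bonds and C7-C8 rises to a double bond. At each transition state the reacting atoms form a ring of six atoms.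

What has to be known? How far has each new bond come at its transition state, how high is each barrier, and can the paths be told apart at all? Two definitions come ahead of any number. By bond order is meant the Wiberg bond order in the IAO basis, at B3LYP-D3(BJ)/def2-SVP. The setting, unless another is named: electronic energy, ωB97M-V/def2-TZVP//B3LYP-D3(BJ)/def2-SVP, the gas phase, with a barrier measured from the separated molecules.

Start with the endo para path. How far have its bonds come? C3-C4 stands at 55% of its change in bond order at the transition state of the endo para path, and C2-N6 stands at 39% of its change in bond order. On average the two forming bonds stand at 47% of their change in bond order, with a synchronicity of 0.83 at the transition state of the endo para path. This path has a barrier of 24.2 kcal/mol in electronic energy above the separated molecules at ωB97M-V/def2-TZVP//B3LYP-D3(BJ)/def2-SVP in the gas phase on the endo para path.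

Does the endo meta path, with its other pairing, look different? C2-C4 stands at 56% of its change in bond order at the transition state of the endo meta path, and C3-N6 stands at 37% of its change in bond order. On average the two forming bonds stand at 47% of their change in bond order, with a synchronicity of 0.80 at the transition state of the endo meta path. Its energy comes to a barrier of 21.4 kcal/mol in electronic energy above the separated molecules at ωB97M-V/def2-TZVP//B3LYP-D3(BJ)/def2-SVP in the gas phase on the endo meta path.

Now the exo names, para pairing again. C3-C4 stands at 51% of its change in bond order at the transition state of the exo para path, and C2-N6 stands at 42% of its change in bond order. On average the two forming bonds stand at 46% of their change in bond order, with a synchronicity of 0.90 at the transition state of the exo para path. The calculation assigns this path a barrier of 22.7 kcal/mol in electronic energy above the separated molecules at ωB97M-V/def2-TZVP//B3LYP-D3(BJ)/def2-SVP in the gas phase on the exo para path.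

That leaves the exo meta path. C2-C4 stands at 55% of its change in bond order at the transition state of the exo meta path, and C3-N6 stands at 42% of its change in bond order. On average the two forming bonds stand at 48% of their change in bond order, with a synchronicity of 0.87 at the transition state of the exo meta path. Here the computed figure is a barrier of 22.1 kcal/mol in electronic energy above the separated molecules at ωB97M-V/def2-TZVP//B3LYP-D3(BJ)/def2-SVP in the gas phase on the exo meta path.

Can the two meta paths be separated? The barrier in electronic energy above the separated molecules at ωB97M-V/def2-TZVP//B3LYP-D3(BJ)/def2-SVP in the gas phase of the exo meta path and that of the endo meta path lie 0.7 kcal/mol apart, which counts as about the same. On that question, the endo meta path and the exo meta path lie too close to name a winner.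

What of the para paths beside them? Among the endo names, the barrier in electronic energy above the separated molecules at ωB97M-V/def2-TZVP//B3LYP-D3(BJ)/def2-SVP in the gas phase on the endo meta path, 21.4 kcal/mol, is lower than that on the endo para path, 24.2 kcal/mol. Among the exo names, the barrier in electronic energy above the separated molecules at ωB97M-V/def2-TZVP//B3LYP-D3(BJ)/def2-SVP in the gas phase on the exo meta path, 22.1 kcal/mol, and that on the exo para path, 22.7 kcal/mol, are about the same. Across the names, going from the endo meta path to the exo para path raises the barrier in electronic energy above the separated molecules at ωB97M-V/def2-TZVP//B3LYP-D3(BJ)/def2-SVP in the gas phase by 1.3 kcal/mol, from 21.4 kcal/mol to 22.7 kcal/mol. For the whole set, the highest barrier in electronic energy above the separated molecules at ωB97M-V/def2-TZVP//B3LYP-D3(BJ)/def2-SVP in the gas phase in the series is 24.2 kcal/mol, on the endo para path, and the computed spread is a range of 2.8 kcal/mol between the lowest and the highest value of the barrier in electronic energy above the separated molecules at ωB97M-V/def2-TZVP//B3LYP-D3(BJ)/def2-SVP in the gas phase in the series.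

Where on the path do these saddle points stand? The transition state is central in all four paths. And inside the endo meta path, which new bond has come further? C2-C4 is further along than C3-N6 at the transition state of the endo meta path.

What about the two sides of each reaction? The endo para path has a reaction energy of -11.1 kcal/mol in electronic energy between the separate, relaxed molecules of the two sides at ωB97M-V/def2-TZVP//B3LYP-D3(BJ)/def2-SVP in the gas phase on the endo para path, and the endo meta path has a reaction energy of -12.3 kcal/mol in electronic energy between the separate, relaxed molecules of the two sides at ωB97M-V/def2-TZVP//B3LYP-D3(BJ)/def2-SVP in the gas phase on the endo meta path. The exo para path has a reaction energy of -12.7 kcal/mol in electronic energy between the separate, relaxed molecules of the two sides at ωB97M-V/def2-TZVP//B3LYP-D3(BJ)/def2-SVP in the gas phase on the exo para path, and the exo meta path has a reaction energy of -11.4 kcal/mol in electronic energy between the separate, relaxed molecules of the two sides at ωB97M-V/def2-TZVP//B3LYP-D3(BJ)/def2-SVP in the gas phase on the exo meta path.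

How much hangs on the method? The endo para path shows a barrier of 19.5 kcal/mol in electronic energy above the separated molecules at B3LYP-D3(BJ)/def2-SVP in the gas phase on the endo para path, and the endo meta path shows a barrier of 16.5 kcal/mol in electronic energy above the separated molecules at B3LYP-D3(BJ)/def2-SVP in the gas phase on the endo meta path. The exo para path shows a barrier of 18.9 kcal/mol in electronic energy above the separated molecules at B3LYP-D3(BJ)/def2-SVP in the gas phase on the exo para path, and the exo meta path shows a barrier of 18.7 kcal/mol in electronic energy above the separated molecules at B3LYP-D3(BJ)/def2-SVP in the gas phase on the exo meta path.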